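Which bonds are made and broken in the step `C/[N:7]=[C:3](C)/[C:1](C)=[C:4](/C)N>>C[N:7]1[C:4](C)(N)[C:1](C)=[C:3]1C`, and what does each reacting atom bear on either side of the arrow? The steps classed with this one are steps that start from one molecule, taken from a public data set and computed anew; they share one pattern of bonds with it: a carbon-nitrogen bond forms, a carbon-carbon single bond becomes a double bond, a carbon-carbon double bond becomes a single bond and a carbon-nitrogen double bond becomes a single bond. Membership goes by the changing bonds and by which of them share an atom, not by what else the molecule bears; the largest member has 9 non-hydrogen atoms. The one bond to be made is C4-N7, and it forms between the two ends of the chain N7, C3, C1, C4. Within that chain, C3-N7 drops to a single bond, C3-C1 rises to a double bond, and C1-C4 drops to a single bond. No bond breaks outright. The reactant is a single open-chain molecule. N7 is doubly bonded to C3 and carries a methyl group. C3 carries a methyl group and is singly bonded to C1. C1 carries a methyl group and is doubly bonded to C4, and C4 carries a methyl group and an amino group. The product is a ring of four atoms closed by the new bond, and its one double bond joins C3 and C1. N7 now bears three single bonds, to its methyl group, C3 and C4. C4 now bears four, to its methyl group, the amino group, N7 and C1. In this class one molecule passes through the saddle point; its barriers here are measured from the minimum at the reactant end of the path, at B3LYP-D3(BJ)/def2-SVP, gas phase, on that level's own geometries and harmonic frequencies. Vibrations keep half a quantum each even at absolute zero: the zero-point energy; its change on the way to the saddle point goes into the barrier. In electronic energy the barrier is 43.5 kcal/mol, with zero-point energy 42.1 kcal/mol: this step's correction comes to -1.4 kcal/mol. Four in five of 212 counted steps of the class show a correction from -2.0 kcal/mol to -0.8 kcal/mol, median -1.3 kcal/mol; this step's correction lies inside that range. For a further step of the class: its electronic barrier less 1.3 kcal/mol, margin 0.7 kcal/mol: enough in at least four of five counted steps. Here: 43.5 kcal/mol less 1.3 kcal/mol leaves 42.2 kcal/mol, against 42.1 kcal/mol computed: 0.1 kcal/mol apart, inside the margin.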